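Question: for the step `Clc1ccccc1[C:2]#[N+:3][O-:5].CO[C:9]#[CH:7]>>CO[c:9]1[c:2](-c2ccccc2Cl)[n:3][o:5][cH:7]1`, how high is the barrier at each level of theory on hand, and how far does each value lie from the level at which the geometry was found?

Two bonds have to be made, C2-C9 and O5-C7, and no bond is drawn as broken outright. C2-N3 and C9-C7 are triple bonds on the left and bonds of the new ring on the right. N3-O5 joins a formally positive nitrogen to a formally negative oxygen in `[O-:5][N+:3]#[C:2]c1ccccc1Cl`, and both formal charges are gone in `CO[c:9]1[cH:7][o:5][n:3][c:2]1-c1ccccc1Cl`. C2 carries a benzene ring with a chlorine beside the point of attachment, C9 carries the methoxy group and C7 carries a hydrogen. The product ring holds five atoms: C9, C2, N3, O5 and C7. As drawn, from left to right, this step is a 1,3-dipolar cycloaddition of a nitrile oxide to an alkyne.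

At the saddle point the reacting atoms form a ring of five atoms. This saddle point and the minima on both sides were optimised at B3LYP-D3(BJ)/def2-SVP, and every other level here is a single point on those geometries. What does each level give for the barrier? What does each give for the reaction energy? And how far does each barrier lie from the value at the geometry's own level?

For the energies, unless something else is named, an energy here is an electronic energy at B3LYP-D3(BJ)/def2-SVP in the gas phase and a barrier is counted from the separated molecules. The geometry's own level comes first, and the calculation gives a barrier of 11.8 kcal/mol at B3LYP-D3(BJ)/def2-SVP in the gas phase, in electronic energy, above the separated molecules. Level by level, the single points begin with a barrier of 12.2 kcal/mol at PBE0-D3(BJ)/def2-SVP//B3LYP-D3(BJ)/def2-SVP in the gas phase, in electronic energy, above the separated molecules. The next single point yields a barrier of 17.7 kcal/mol at M06-2X/6-311+G(d,p)//B3LYP-D3(BJ)/def2-SVP in the gas phase, in electronic energy, above the separated molecules. The remaining one yields a barrier of 17.5 kcal/mol at ωB97X-D/6-311+G(d,p)//B3LYP-D3(BJ)/def2-SVP in the gas phase, in electronic energy, above the separated molecules.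

Now the whole step, from the two reactants to the ring. The optimised structures come to a reaction energy of -81.9 kcal/mol at B3LYP-D3(BJ)/def2-SVP in the gas phase, in electronic energy, between the separate, relaxed molecules of the two sides. The first single point brings a reaction energy of -89.2 kcal/mol at PBE0-D3(BJ)/def2-SVP//B3LYP-D3(BJ)/def2-SVP in the gas phase, in electronic energy, between the separate, relaxed molecules of the two sides. The second brings a reaction energy of -82.2 kcal/mol at M06-2X/6-311+G(d,p)//B3LYP-D3(BJ)/def2-SVP in the gas phase, in electronic energy, between the separate, relaxed molecules of the two sides. The third brings a reaction energy of -82.7 kcal/mol at ωB97X-D/6-311+G(d,p)//B3LYP-D3(BJ)/def2-SVP in the gas phase, in electronic energy, between the separate, relaxed molecules of the two sides.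

That leaves the distance of each barrier from the value at the geometry's own level, in the same order of levels. To begin, with B3LYP-D3(BJ)/def2-SVP as the reference, PBE0-D3(BJ)/def2-SVP//B3LYP-D3(BJ)/def2-SVP moves the barrier, counted from the separated molecules, by no more than 0.4 kcal/mol, in electronic energy in the gas phase: the two values count as about the same. Next, with B3LYP-D3(BJ)/def2-SVP as the reference, M06-2X/6-311+G(d,p)//B3LYP-D3(BJ)/def2-SVP gives a barrier, counted from the separated molecules, that is 5.9 kcal/mol higher, in electronic energy in the gas phase. Finally, with B3LYP-D3(BJ)/def2-SVP as the reference, ωB97X-D/6-311+G(d,p)//B3LYP-D3(BJ)/def2-SVP gives a barrier, counted from the separated molecules, that is 5.7 kcal/mol higher, in electronic energy in the gas phase.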